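Student: How high is the barrier for `CO/[C:2]([CH3:5])=[CH:7]/[CH:6]=[CH:4]/F>>CO[C:2](=[CH2:5])/[CH:7]=[CH:6]\[CH2:4]F`, and how much does that number depend on the level of theory?

Tutor: Begin with the bonds that have to be made and broken. H5-C5 breaks and H5-C4 forms. Now read the two ends off the drawing. C5 is the methyl carbon on C2, and C2 also carries the methoxy group. C4 is the carbon at the other end, the one that carries the fluorine. Between them stand C7 and C6, giving the chain C5, C2, C7, C6, C4 with five carbons. The hydrogen leaves one end of this chain and arrives at the other.

The double bonds have to shift as well. C5-C2 rises to a double bond, and C2-C7 drops to a single bond. C7-C6 rises to a double bond, and C6-C4 drops to a single bond. In the product, C5 is a methylene end on C2, and C4 carries the fluorine and two hydrogens.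

As drawn, from left to right, this step is a [1,5]-sigmatropic hydrogen shift.

The saddle point and the minima on both sides were optimised at B3LYP-D3(BJ)/def2-SVP, and each other level is a single point on those geometries. That leaves three questions. How high does the saddle point stand above the reactant at each level? What energy lies between the reactant and the product? How far does each single point stand from the optimisation level?

The setting, unless another is named: electronic energy, B3LYP-D3(BJ)/def2-SVP, the gas phase, with a barrier measured from the reactant at its lowest located minimum.

Take the three levels that share a basis set, then the one with its own. The optimisation level has a barrier that comes to 38.3 kcal/mol in electronic energy above the reactant at its lowest located minimum at B3LYP-D3(BJ)/def2-SVP in the gas phase. The first single point has a barrier that comes to 39.5 kcal/mol in electronic energy above the reactant at its lowest located minimum at B3LYP/def2-SVP//B3LYP-D3(BJ)/def2-SVP in the gas phase. The second has a barrier that comes to 40.3 kcal/mol in electronic energy above the reactant at its lowest located minimum at ωB97X-D/def2-SVP//B3LYP-D3(BJ)/def2-SVP in the gas phase. The third changes the basis set as well, and it has a barrier that comes to 41.8 kcal/mol in electronic energy above the reactant at its lowest located minimum at M06-2X/def2-TZVP//B3LYP-D3(BJ)/def2-SVP in the gas phase.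

Now turn to the two ends of the step, in the same order. The optimisation level has a reaction energy that comes to 5.0 kcal/mol in electronic energy between the reactant and the product, each at its lowest located minimum at B3LYP-D3(BJ)/def2-SVP in the gas phase. The first single point has a reaction energy that comes to 5.5 kcal/mol in electronic energy between the reactant and the product, each at its lowest located minimum at B3LYP/def2-SVP//B3LYP-D3(BJ)/def2-SVP in the gas phase. The second has a reaction energy that comes to 5.0 kcal/mol in electronic energy between the reactant and the product, each at its lowest located minimum at ωB97X-D/def2-SVP//B3LYP-D3(BJ)/def2-SVP in the gas phase. The third has a reaction energy that comes to 3.6 kcal/mol in electronic energy between the reactant and the product, each at its lowest located minimum at M06-2X/def2-TZVP//B3LYP-D3(BJ)/def2-SVP in the gas phase.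

That leaves the last question, and we keep the same order for it. For the first single point, in electronic energy in the gas phase, the change from B3LYP-D3(BJ)/def2-SVP to B3LYP/def2-SVP//B3LYP-D3(BJ)/def2-SVP raises the barrier, counted from the reactant at its lowest located minimum, by 1.2 kcal/mol. For the second, in electronic energy in the gas phase, the change from B3LYP-D3(BJ)/def2-SVP to ωB97X-D/def2-SVP//B3LYP-D3(BJ)/def2-SVP raises the barrier, counted from the reactant at its lowest located minimum, by 2.0 kcal/mol. For the third, in electronic energy in the gas phase, the change from B3LYP-D3(BJ)/def2-SVP to M06-2X/def2-TZVP//B3LYP-D3(BJ)/def2-SVP raises the barrier, counted from the reactant at its lowest located minimum, by 3.5 kcal/mol.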